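How high is the barrier when a fluorophenyl ring leaves a borate for a cationic palladium centre? The step in question is this one: `[Pd+:5](<-[OH:6][B-:1]([c:4]1ccc(F)cc1)(O)O)(<-[P:2](c1ccccc1)(c1ccccc1)c1ccccc1)[c:3]1c(nc(c(n1)C(N=C(N)N)=O)N)N1CCCCC1>>[Pd:5]([c:3]1c(nc(N)c(C(N=C(N)N)=O)n1)N1CCCCC1)(<-[OH:6][B:1](O)O)(<-[P:2](c1ccccc1)(c1ccccc1)c1ccccc1)[c:4]1ccc(F)cc1` The neural network potential OrbMol v2 supplied coordinates and energies. In the drawing Pd5 holds C3 of a pyrazine ring, which also bears an amino group, a piperidine ring and a carbonyl capped by a guanidine. The metal carries a positive charge and B1 a negative one. The phosphine is triphenylphosphine, bound through P2. O6 links Pd5 to B1, which also holds hydroxyl groups and the fluorophenyl ring through C4. The drawing leaves it out, but C4 bridges B1 and Pd5 from the start. What happens here is an aryl transfer from boron to palladium (a transmetalation). Pd5-C4 forms and C4-B1 breaks.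

The forecaster saw a charge-separated pair, the cationic metal held to the tetrahedral borate through the bridging oxygen, with the ipso carbon already leaning onto palladium opposite the phosphorus. That pre-organised four-membered ring of palladium, oxygen, boron and carbon seemed to need little reorganisation. The electron-rich borate aryl faced an electrophilic metal, made more so by the electron-poor pyrazine, and the transfer therefore looked easy, akin to electrophilic attack at the ipso carbon; the forecaster put the main cost in stretching the bond from carbon to boron and bending the ring toward the metal, and settled on a modest barrier. A strongly downhill step suggested an early to middling saddle point, with the forming bond already short and the breaking bond stretched only moderately. The product, in the forecaster's reading, neutralised the charges and gained a true palladium-aryl bond, with neutral boric acid staying weakly attached through the oxygen. The aryl group opposite the phosphine and the weaker dative oxygen bond seemed to trim that gain, and the forecaster committed to a clearly downhill figure.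

Numbers mean gas-phase electronic energy, counted from the starting minimum. The path runs through a saddle point 13.5 kcal/mol above the start. The path started from a single initial conformer. The guess for the barrier, 11.0 kcal/mol, turned out 2.5 kcal/mol too low.

At the saddle point the four atoms on Pd5 pair off, C4 across from P2 and O6 across from C3. The two bonds in play run as follows. Pd5-C4 measures 2.15 Å in the transition state, against 2.36 Å before the step and 2.06 Å after the step. On the forming bond at the saddle point the forecaster gave 2.22 Å, which is 0.07 Å too long. C4-B1 runs from 1.66 Å before the step to 2.05 Å at the transition state. For the breaking bond at the saddle point the forecast was 1.85 Å, 0.20 Å too short. At the saddle point the total of the angles between the oxygens at B1 comes to 345°; it is 330° before the step and 360° after the step. The remaining contacts and angles complete the picture. Pd5-C3 moves from 1.97 Å before the step to 1.98 Å at the saddle and to 1.98 Å after the step. Before the step Pd5-O6 is 2.14 Å, at the transition state 2.16 Å. At the saddle point the angle C4-Pd5-O6 comes to 77°; it is 66° before the step and 91° after the step. The potential aims to copy ωB97M-V in def2-TZVPD.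

In energy terms, counted from the start, the final form is 5.8 kcal/mol lower. The saddle point leaves 19.3 kcal/mol for the reverse step. The guess for the end minus the start, -18.0 kcal/mol, came out 12.2 kcal/mol too low. No further arrangement of the groups round palladium was computed.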